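As drawn in `C[C@@H](C1CC1)[CH:2]=[O+:1][BH3-:4]>>C[C@@H](C1CC1)[CH2:2][O:1][BH2:4]`, the reacting carbon C2 bears one hydrogen of its own and a saturated carbon, and that neighbouring carbon is a stereocentre carrying a methyl group and a cyclopropyl group. C2 is joined by a double bond to O1, which carries a formal positive charge. O1 is bonded in turn to B4, which carries a formal negative charge and three hydrogens, among them H4. The starting molecule is an aldehyde whose oxygen O1 holds borane through the boron B4. In the reaction H4 moves from boron to carbon: the bond B4-H4 breaks, the bond H4-C2 forms, and C2-O1 drops to a single bond in the same step. The product carries two hydrogens on C2 and two on B4, and O1, now neutral, links C2 to B4. Of this reaction's class 37 reactions are computed by us and summarised on a card (the numbers of one class's reactions, counted together); each is, as drawn, a hydride shift from boron to carbon in the Lewis adduct of a borane and a carbonyl compound; all of them start from the adduct of an aldehyde whose formyl group stands on a saturated carbon, and borane or dimethylborane, and have their barrier counted from that adduct, not from the free reactants. Measured from the minimum at the reactant end of the path, every barrier here is an electronic energy at ωB97M-V/def2-TZVP//B3LYP-D3(BJ)/def2-SVP in the gas phase. The card's median barrier is 13.3 kcal/mol, and eight of ten of its barriers lie between 11.0 kcal/mol and 14.1 kcal/mol. On its own members, one left out at a time, the card's estimate errs by 0.9 kcal/mol on the mean and stays within two kcal/mol for 86% of them. Without this reaction in the count the card's median, its estimate, is 13.3 kcal/mol. This reaction's barrier from the calculation itself is 13.9 kcal/mol. Among the card's barriers this one lies inside the span that holds eight of ten. The estimate came out 0.6 kcal/mol too low, a miss smaller than the card's mean error of 0.9 kcal/mol. At the saddle point, the card has H4-C2 between 1.94 Å and 2.12 Å in eight of ten reactions and estimates 2.07 Å; calculated: 2.09 Å; the card has B4-H4 between 1.24 Å and 1.26 Å in eight of ten reactions and estimates 1.24 Å; calculated: 1.24 Å.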